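Let us begin with the groups at the reacting atoms, and we put the whole step on the board: `C/[N+:6]([CH2-:7])=[CH:9]/C#N.N#CC[N:2]=[CH2:3]>>C[N:6]1[CH2:7][N:2](CC#N)[CH2:3][C@@H:9]1C#N`. The step drawn here, read from left to right, is a 1,3-dipolar cycloaddition of an azomethine ylide to an imine. Partner A is `[CH2-:7]/[N+:6](C)=[CH:9]\C#N`, which bears N6, C7 and C9, and partner B is `[CH2:3]=[N:2]CC#N`, which bears N2 and C3. In partner A, N6 carries a methyl group and the formal positive charge, C7 is a methylene end with the formal negative charge, and C9 carries a cyano group. In partner B, N2 carries a cyanomethyl group and C3 is a methylene end. Comparing the two sides of the drawing, we see two bonds that have to form, C9-C3 and C7-N2. C3-N2 drops to a single bond, and so does N6-C9. The product is drawn with a five-membered ring. N6 keeps its methyl group, C9 keeps its cyano group and N2 keeps its cyanomethyl group.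

That leaves us with questions for the board. How long are the two new bonds at the saddle point? Does one of them stand further along than the other? Which partner gives up electrons? What does it cost to bend each partner into shape, and how high is the climb?

We start with the geometry. The optimised transition state has C9-C3 at 2.32 Å and C7-N2 at 2.18 Å at the transition state, and its shape is endo. At the other end of the path we find C9-C3 measuring 1.55 Å at the product end of the path and C7-N2 measuring 1.46 Å.

To say how far each bond has come, we need a common measure. The bond orders are of Wiberg's kind, in the IAO basis and the charges are IAO charges, at B3LYP-D3(BJ)/def2-SVP. The saddle point has a bond order of 0.34 for C9-C3 at the transition state and a bond order of 0.32 for C7-N2. On the scale from reactant to product, C9-C3 stands at 33% of its change in bond order, and C7-N2 stands at 30% of its change in bond order. C9-C3 and C7-N2 are about equally far along at the transition state. Two other bonds belong on the board as well, with a bond order of 1.59 for C3-N2 at the transition state and a bond order of 1.43 for C7-N6. Where does that place the saddle point between the two ends? The saddle point is early, and the path has a single stage.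

Now we turn to energies. Unless something else is named, an energy here is an electronic energy at ωB97M-V/def2-TZVP on geometries from B3LYP-D3(BJ)/def2-SVP in the gas phase and a barrier is counted from the separated molecules. On the electrons, partner A has given up 0.15 e of charge at the transition state, and partner B has taken up 0.15 e of charge at the transition state. Beside this transfer stand the frontier orbitals, where the gap from the HOMO of partner B to the LUMO of partner A at B3LYP-D3(BJ)/def2-SVP, 6.3 eV, is larger than the gap from the HOMO of partner A to the LUMO of partner B at B3LYP-D3(BJ)/def2-SVP, 4.3 eV. Next comes the price of bending the partners: the electronic distortion energy of partner A at B3LYP-D3(BJ)/def2-SVP in the gas phase, 12.1 kcal/mol, is larger than that of partner B, 6.3 kcal/mol. Against that price we write an electronic interaction energy of -21.2 kcal/mol between the two distorted partners at the transition state at B3LYP-D3(BJ)/def2-SVP in the gas phase.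

And the climb itself? The calculation gives a 0.8 kcal/mol barrier at ωB97M-V/def2-TZVP//B3LYP-D3(BJ)/def2-SVP in the gas phase, in electronic energy, above the separated molecules. Taken from the other starting point, the climb comes out as a 7.7 kcal/mol barrier at ωB97M-V/def2-TZVP//B3LYP-D3(BJ)/def2-SVP in the gas phase, in electronic energy, above the complex of the two partners. Where does the step end? We arrive at a reaction energy of -54.3 kcal/mol at ωB97M-V/def2-TZVP//B3LYP-D3(BJ)/def2-SVP in the gas phase, in electronic energy, between the separate, relaxed molecules of the two sides.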